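`Fc1cccc([C:2]#[N+:3][O-:4])c1.FC(F)(F)[C:5]#[CH:7]`

Five atoms make up the ring in which the bonds change at the saddle point: C2, N3, O4, C5 and C7. The step as drawn is `Fc1cccc([C:2]#[N+:3][O-:4])c1.FC(F)(F)[C:5]#[CH:7]>>Fc1cccc(-[c:2]2[n:3][o:4][c:5](C(F)(F)F)[cH:7]2)c1`. The step drawn here, read from left to right, is a 1,3-dipolar cycloaddition of a nitrile oxide to an alkyne.

Start with the structures. In `[O-:4][N+:3]#[C:2]c1cccc(F)c1`, C2 carries the fluorinated benzene ring and is triple-bonded to N3, and N3 is bonded to O4. The formal charges are positive on N3 and negative on O4. In `[CH:7]#[C:5]C(F)(F)F`, C5 carries the trifluoromethyl group, C7 carries the hydrogen, and a triple bond joins the two carbons. Two new bonds close the ring of the product: C2-C7 and O4-C5. In `Fc1cccc(-[c:2]2[cH:7][c:5](C(F)(F)F)[o:4][n:3]2)c1`, the trifluoromethyl group stands on C5, beside O4, and the benzene ring stands on C2, beside N3.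

The saddle point and the minima on both sides were optimised at B3LYP-D3(BJ)/def2-SVP. Every further level here is a single point on those geometries. How high is the barrier at each level? How far apart do the numbers stand from one level to the next? And how much energy lies between the two sides of the step?

For a synthetic chemist, the barrier is the place to begin. Unless something else is named, an energy here is an electronic energy at B3LYP-D3(BJ)/def2-SVP in the gas phase and a barrier is counted from the separated molecules. The geometry's own level gives a barrier of 9.0 kcal/mol above the separated molecules, in electronic energy at B3LYP-D3(BJ)/def2-SVP in the gas phase. Staying with the same basis set, the next single point gives a barrier of 14.5 kcal/mol above the separated molecules, in electronic energy at B3LYP/def2-SVP//B3LYP-D3(BJ)/def2-SVP in the gas phase. Then come two single points that share a functional and differ in basis set. One of them gives a barrier of 11.8 kcal/mol above the separated molecules, in electronic energy at M06-2X/6-31G(d)//B3LYP-D3(BJ)/def2-SVP in the gas phase. The other gives a barrier of 14.0 kcal/mol above the separated molecules, in electronic energy at M06-2X/6-311+G(d,p)//B3LYP-D3(BJ)/def2-SVP in the gas phase. The last two levels share a basis set with each other. The first of this pair gives a barrier of 11.1 kcal/mol above the separated molecules, in electronic energy at PBE0-D3(BJ)/def2-TZVP//B3LYP-D3(BJ)/def2-SVP in the gas phase. The second gives a barrier of 12.8 kcal/mol above the separated molecules, in electronic energy at ωB97M-V/def2-TZVP//B3LYP-D3(BJ)/def2-SVP in the gas phase.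

Now the two ends of the reaction, with the levels in the same order. The geometry's own level carries a -83.5 kcal/mol reaction energy between the separate, relaxed molecules of the two sides, in electronic energy at B3LYP-D3(BJ)/def2-SVP in the gas phase. The single point on the same basis set carries a -78.0 kcal/mol reaction energy between the separate, relaxed molecules of the two sides, in electronic energy at B3LYP/def2-SVP//B3LYP-D3(BJ)/def2-SVP in the gas phase. The pair that shares a functional carries a -90.7 kcal/mol reaction energy between the separate, relaxed molecules of the two sides, in electronic energy at M06-2X/6-31G(d)//B3LYP-D3(BJ)/def2-SVP in the gas phase and a -83.6 kcal/mol reaction energy between the separate, relaxed molecules of the two sides, in electronic energy at M06-2X/6-311+G(d,p)//B3LYP-D3(BJ)/def2-SVP in the gas phase. The pair that shares a basis set carries a -87.0 kcal/mol reaction energy between the separate, relaxed molecules of the two sides, in electronic energy at PBE0-D3(BJ)/def2-TZVP//B3LYP-D3(BJ)/def2-SVP in the gas phase and a -86.9 kcal/mol reaction energy between the separate, relaxed molecules of the two sides, in electronic energy at ωB97M-V/def2-TZVP//B3LYP-D3(BJ)/def2-SVP in the gas phase.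

Back to the barrier, with each level set against the geometry's own. Beginning once more on the same basis set, in electronic energy in the gas phase, the change from B3LYP-D3(BJ)/def2-SVP to B3LYP/def2-SVP//B3LYP-D3(BJ)/def2-SVP raises the barrier, counted from the separated molecules, by 5.5 kcal/mol. For the first of the pair that shares a functional, in electronic energy in the gas phase, the change from B3LYP-D3(BJ)/def2-SVP to M06-2X/6-31G(d)//B3LYP-D3(BJ)/def2-SVP raises the barrier, counted from the separated molecules, by 2.8 kcal/mol. For the second of that pair, in electronic energy in the gas phase, the change from B3LYP-D3(BJ)/def2-SVP to M06-2X/6-311+G(d,p)//B3LYP-D3(BJ)/def2-SVP raises the barrier, counted from the separated molecules, by 5.0 kcal/mol. On the shared basis set of the last pair, in electronic energy in the gas phase, the change from B3LYP-D3(BJ)/def2-SVP to PBE0-D3(BJ)/def2-TZVP//B3LYP-D3(BJ)/def2-SVP raises the barrier, counted from the separated molecules, by 2.1 kcal/mol. And for the final single point, in electronic energy in the gas phase, the change from B3LYP-D3(BJ)/def2-SVP to ωB97M-V/def2-TZVP//B3LYP-D3(BJ)/def2-SVP raises the barrier, counted from the separated molecules, by 3.8 kcal/mol.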